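Read across the reaction `C[CH:9]=[N+:8]=[N-:3].CCO[C:5]#[CH:6]>>CCO[C:5]1=[CH:6][C@@H:9](C)[N:8]=[N:3]1`, C9 carries a methyl group and one hydrogen, and it is joined to N8, which is joined to the terminal N3. On the other partner, C5 carries the ethoxy group through its oxygen, and C6 carries one hydrogen.

As drawn, from left to right, this step is a 1,3-dipolar cycloaddition of a diazo compound to an alkyne.

Two bonds form, C9-C6 and N3-C5. The product holds a ring of five atoms.

What would the structures alone lead one to expect? The forecaster reasoned that the ethoxy group on C5 should raise the highest occupied orbital of the alkyne and narrow its gap to the dipole. The addition should then be easier than with an unactivated alkyne. The forecaster thought that the methyl group on C9 would add some cost. It expected a strong release of energy, because two sigma bonds would replace two pi bonds and the product would keep a conjugated enol ether and an azo linkage.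

How high is the climb? The setting, unless another is named: electronic energy, ωB97M-V/def2-TZVP//B3LYP-D3(BJ)/def2-SVP, the gas phase, with a barrier measured from the separated molecules. The calculation finds a barrier of 15.3 kcal/mol in electronic energy above the separated molecules at ωB97M-V/def2-TZVP//B3LYP-D3(BJ)/def2-SVP in the gas phase. The blind forecast of 13.0 kcal/mol for the barrier in electronic energy above the separated molecules at ωB97M-V/def2-TZVP//B3LYP-D3(BJ)/def2-SVP in the gas phase was 2.3 kcal/mol too low.

Does that figure depend on the kind of energy? Zero-point energy is the vibrational energy that a molecule keeps even in its lowest vibrational state. With that term included, the step has a barrier of 16.5 kcal/mol in electronic energy with zero-point energy above the separated molecules at ωB97M-V/def2-TZVP//B3LYP-D3(BJ)/def2-SVP in the gas phase. Enthalpy comes next, with a barrier of 15.9 kcal/mol in enthalpy above the separated molecules at ωB97M-V/def2-TZVP//B3LYP-D3(BJ)/def2-SVP in the gas phase. Free energy brings a barrier of 28.7 kcal/mol in free energy (harmonic, 1 atm) above the separated molecules at ωB97M-V/def2-TZVP//B3LYP-D3(BJ)/def2-SVP in the gas phase. Turning to the low modes, the calculation reports a barrier of 29.2 kcal/mol in free energy (low modes after Grimme, 1 atm) above the separated molecules at ωB97M-V/def2-TZVP//B3LYP-D3(BJ)/def2-SVP in the gas phase. Changing the standard state leads to a barrier of 26.8 kcal/mol in free energy (harmonic, 1 M) above the separated molecules at ωB97M-V/def2-TZVP//B3LYP-D3(BJ)/def2-SVP in the gas phase and to a barrier of 27.3 kcal/mol in free energy (low modes after Grimme, 1 M) above the separated molecules at ωB97M-V/def2-TZVP//B3LYP-D3(BJ)/def2-SVP in the gas phase.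

Where does the count begin? Every figure so far starts from the separated molecules. The two partners also meet in a complex, the minimum at the reactant end of the path, and that minimum is a starting point of its own. From it the step shows a barrier of 18.7 kcal/mol in electronic energy above the complex of the two partners at ωB97M-V/def2-TZVP//B3LYP-D3(BJ)/def2-SVP in the gas phase. The same zero carries a barrier of 21.3 kcal/mol in free energy (low modes after Grimme, 1 atm) above the complex of the two partners at ωB97M-V/def2-TZVP//B3LYP-D3(BJ)/def2-SVP in the gas phase.

Where does the step lead? The path ends with a -64.5 kcal/mol reaction energy in electronic energy between the minima at the two ends of the path at ωB97M-V/def2-TZVP//B3LYP-D3(BJ)/def2-SVP in the gas phase. The path also shows a -60.6 kcal/mol reaction energy in electronic energy between the minima at the two ends of the path at B3LYP-D3(BJ)/def2-SVP in the gas phase. The two sides have a -67.9 kcal/mol reaction energy in electronic energy between the separate, relaxed molecules of the two sides at ωB97M-V/def2-TZVP//B3LYP-D3(BJ)/def2-SVP in the gas phase. The blind forecast of -48.0 kcal/mol for the reaction energy in electronic energy between the separate, relaxed molecules of the two sides at ωB97M-V/def2-TZVP//B3LYP-D3(BJ)/def2-SVP in the gas phase was 19.9 kcal/mol too high.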